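What changes in this ring closure when one methyl group on the alkene is swapped for a methylsulfonyl group?

Let us take it patiently, and begin with the drawing. The methylsulfonyl member is `Cl[C:8]#[N+:3][N-:1]c1ccccc1.CS(=O)(=O)[C:7](C)=[CH2:4]>>CS(=O)(=O)[C@@:7]1(C)[N:1](c2ccccc2)[N:3]=[C:8](Cl)[CH2:4]1`. The first molecule, `Cl[C:8]#[N+:3][N-:1]c1ccccc1`, carries a chlorine on its carbon end C8 and a phenyl ring on its nitrogen end N1, with N3 between them. The alkene `[CH2:4]=[C:7](C)S(C)(=O)=O` has a bare methylene end, C4, and a substituted carbon, C7. On C7 stand a methyl group and the methylsulfonyl group. In the methyl member the alkene is `C=C(C)C`, with a second methyl group in that position. Everything else is identical.

Now see where the change sits. C8-C4 forms, N1-C7 forms, N3-C8 drops from a triple to a double bond, and C4-C7 drops to a single bond. The product holds a five-membered ring of C7, N1, N3, C8 and C4. The varied group therefore stands directly on C7, an atom that receives a new bond.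

What would one expect from these structures? The forecaster reasoned that reactivity would depend mainly on how well the filled orbital of the chlorinated molecule could donate into the empty orbital of the alkene. Two methyl groups on C7 should leave that empty orbital high and the match poor. The forecaster thought that the methylsulfonyl group would pull electron density out of the double bond and bring the empty orbital down. Some penalty was expected as N1 approaches C7 next to the new group. The forecaster judged that penalty smaller than the electronic gain. The forecaster concluded that the methylsulfonyl member would have the lower barrier, and it guessed the size of the gap.

Here the level is ωB97M-V/def2-TZVP//B3LYP-D3(BJ)/def2-SVP in the gas phase, energies are told in electronic energy and a barrier is measured from the complex of the two partners, save where something else is named. On the direction of the change, the blind forecast that the methylsulfonyl member would have the lower barrier holds: the barrier in electronic energy above the complex of the two partners at ωB97M-V/def2-TZVP//B3LYP-D3(BJ)/def2-SVP in the gas phase for the methylsulfonyl member, 5.7 kcal/mol, is lower than that for the methyl member, 8.4 kcal/mol. The blind forecast of 3.0 kcal/mol for the gap by which the methylsulfonyl member would lie below the other, both barriers taken in electronic energy above the complex of the two partners at ωB97M-V/def2-TZVP//B3LYP-D3(BJ)/def2-SVP in the gas phase, came out 0.3 kcal/mol too large, which counts as a hit. Between the two members, the barrier in electronic energy above the complex of the two partners at ωB97M-V/def2-TZVP//B3LYP-D3(BJ)/def2-SVP in the gas phase of the methylsulfonyl member lies 2.7 kcal/mol below that of the methyl member.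

Next, look inside the two transition states. Bond orders are Wiberg bond orders in the IAO basis, at B3LYP-D3(BJ)/def2-SVP. The change sits on C7, and the two bonds to ask about are N1-C7 and C8-C4. The two members are about the same in the mean share of their change in bond order that the two forming bonds have made, the share of its change in bond order that C8-C4 has made and the share of its change in bond order that N1-C7 has made, all at the transition state. As for the position along the path, the transition state is early in both members.

What differs is how evenly the two new bonds develop: the synchronicity at the transition state of the methyl member, 0.76, is larger than that at the transition state of the methylsulfonyl member, 0.64. Then comes the end of the path, where the reaction energy in electronic energy between the minima at the two ends of the path at ωB97M-V/def2-TZVP//B3LYP-D3(BJ)/def2-SVP in the gas phase for the methylsulfonyl member, -66.4 kcal/mol, is higher than that for the methyl member, -69.0 kcal/mol.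

Finally, compare the two barriers at the level used for the geometries. The methyl member has a barrier of 5.2 kcal/mol in electronic energy above the complex of the two partners at B3LYP-D3(BJ)/def2-SVP in the gas phase for the methyl member. The methylsulfonyl member has a barrier of 3.3 kcal/mol in electronic energy above the complex of the two partners at B3LYP-D3(BJ)/def2-SVP in the gas phase for the methylsulfonyl member.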